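Five atoms make up the ring in which the bonds change, and a sceptic wants them drawn before anything is said about them: `[N-:8]=[N+:9]=[O:5].COC(=O)C[C:2]#[CH:4]>>COC(=O)C[c:2]1[o:5][n:9][n:8][cH:4]1`. O5, N9 and N8 belong to `[N-:8]=[N+:9]=[O:5]`. C2 and C4 are the two carbons of the triple bond in `[CH:4]#[C:2]CC(=O)OC`, and C2 carries the methylene that links it to the ester group. The new bonds are O5-C2 and N8-C4, and the product is `COC(=O)Cc1cnno1`. The step drawn here, read from left to right, is a 1,3-dipolar cycloaddition of nitrous oxide to an alkyne.

How high is the saddle point between these two ends? That question is incomplete until two more are settled: which kind of energy is meant, and where does the count begin? To fix the terms, energies are given in electronic energy at ωB97M-V/def2-TZVP//B3LYP-D3(BJ)/def2-SVP in the gas phase and a barrier is counted from the separated molecules, unless something else is named. On that footing the calculation finds a 28.2 kcal/mol barrier in electronic energy above the separated molecules at ωB97M-V/def2-TZVP//B3LYP-D3(BJ)/def2-SVP in the gas phase.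

What has to be added to a bare electronic energy? Zero-point energy is the first term to test, and it brings a 28.9 kcal/mol barrier in electronic energy with zero-point energy above the separated molecules at ωB97M-V/def2-TZVP//B3LYP-D3(BJ)/def2-SVP in the gas phase. With enthalpy the computed value is a 28.3 kcal/mol barrier in enthalpy above the separated molecules at ωB97M-V/def2-TZVP//B3LYP-D3(BJ)/def2-SVP in the gas phase.

What enters a rate expression is the gap between the transition state and its starting point once thermal motion and entropy are counted at a fixed temperature. For this step the answer is a 38.8 kcal/mol barrier in free energy (harmonic, 1 atm) above the separated molecules at ωB97M-V/def2-TZVP//B3LYP-D3(BJ)/def2-SVP in the gas phase. Does the treatment of the low modes matter? A second treatment yields a 39.5 kcal/mol barrier in free energy (low modes after Grimme, 1 atm) above the separated molecules at ωB97M-V/def2-TZVP//B3LYP-D3(BJ)/def2-SVP in the gas phase. And the standard state? Changing it in the harmonic treatment yields a 36.9 kcal/mol barrier in free energy (harmonic, 1 M) above the separated molecules at ωB97M-V/def2-TZVP//B3LYP-D3(BJ)/def2-SVP in the gas phase. The second treatment then comes to a 37.6 kcal/mol barrier in free energy (low modes after Grimme, 1 M) above the separated molecules at ωB97M-V/def2-TZVP//B3LYP-D3(BJ)/def2-SVP in the gas phase.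

There remains the zero itself. Two molecules can meet before they react, and that pair is a starting point of its own. Taken as the zero, it gives a 32.3 kcal/mol barrier in electronic energy above the complex of the two partners at ωB97M-V/def2-TZVP//B3LYP-D3(BJ)/def2-SVP in the gas phase. The free-energy count from there is a 34.8 kcal/mol barrier in free energy (harmonic, 1 atm) above the complex of the two partners at ωB97M-V/def2-TZVP//B3LYP-D3(BJ)/def2-SVP in the gas phase. How far apart do the two zeros lie? Counted from the complex of the two partners the barrier in electronic energy at B3LYP-D3(BJ)/def2-SVP in the gas phase is 5.7 kcal/mol higher than counted from the separated molecules. Keep basis-set superposition in mind: with a double-zeta basis, partners that sit close use each other's basis functions, so the complex and the saddle point both come out a few kcal/mol too low relative to the separated molecules.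

Where does the step lead?

The step has a reaction energy that comes to -40.3 kcal/mol in electronic energy between the minima at the two ends of the path at B3LYP-D3(BJ)/def2-SVP in the gas phase.

The step shows a reaction energy that comes to -42.2 kcal/mol in electronic energy between the minima at the two ends of the path at ωB97M-V/def2-TZVP//B3LYP-D3(BJ)/def2-SVP in the gas phase.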